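`O=[C:2]1[CH2:8]/[C:3](=C\c2ncco2)[O:6]1>>O=[C:2]=[O:6].C(c1ncco1)=[C:3]=[CH2:8]`

`O=[C:2]1[CH2:8]/[C:3](=C\OC(F)(F)F)[O:6]1>>O=[C:2]=[O:6].FC(F)(F)OC=[C:3]=[CH2:8]`

Read from left to right, both reactions drawn here are of one class: each is a loss of carbon dioxide from a 4-alkylidene beta-lactone to an allene.

One thing changes between the two structures: the group on the exocyclic alkene carbon. The oxazol-2-yl member carries an oxazole ring there, joined through the ring carbon between its nitrogen and its oxygen; the trifluoromethoxy member carries a trifluoromethoxy group, joined through its oxygen. The rest of the two reactants is shared. Each has a four-membered ring of three carbons and one oxygen, with a carbonyl group and an exocyclic alkene on it. C2 is the carbonyl carbon, C8 the ring methylene, C3 the ring carbon of the alkene, and O6 the ring oxygen, bonded to C2 and C3. In both reactions two ring bonds break, C8-C2 and O6-C3, and no bond forms as drawn. C8-C3 rises to a double bond. C2-O6 rises to a double bond. The changed group sits one atom away from C3, on the alkene carbon, whose bonds stay as drawn. C2 leaves with O6 and the carbonyl oxygen as carbon dioxide, the product common to both reactions. The other product is an allene with C3 at its centre, C8 as its methylene end, and the changed group on its opposite end carbon.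

Both media are asked on one set of geometries, optimised in the gas phase; the two barriers have one kind of zero: the reactant at its lowest located minimum; every barrier below is an electronic energy at B3LYP-D3(BJ)/def2-SVP; gaps of 1.0 kcal/mol or less are left uncalled.

The barriers in the gas phase are 53.3 kcal/mol for the oxazol-2-yl member and 52.3 kcal/mol for the trifluoromethoxy member: 1.0 kcal/mol apart, and so too close to call.

The oxazol-2-yl member comes to a barrier of 50.9 kcal/mol in a conductor-like polarizable continuum model of acetonitrile, the trifluoromethoxy member to one of 52.3 kcal/mol; between the two lies a gap of 1.4 kcal/mol, the oxazol-2-yl member being the lower.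

The change from the gas phase to the conductor-like model of acetonitrile moves the oxazol-2-yl member's barrier by -2.4 kcal/mol and the trifluoromethoxy member's by 0.0 kcal/mol; the gap between the two, counted as the trifluoromethoxy member's barrier less the oxazol-2-yl member's, changes from -1.0 kcal/mol to +1.4 kcal/mol, by 2.4 kcal/mol.

Over 48 counted pairs, made of 48 reactions of this class, the median size of a barrier's move is 2.4 kcal/mol, that of a gap's move 1.3 kcal/mol; 2.5 kcal/mol or less holds for eight of ten gaps; the order that is called in the gas phase, in 35 pairs, stands in the conductor-like model of acetonitrile in 31, is turned round in 1 and is too close to call in 3; the count holds this pair too.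

If a further pair of this class is in question, the gap in the gas phase stands for the gap in the conductor-like model of acetonitrile, give or take 2.5 kcal/mol in eight cases of ten; a single barrier moves further, though by less than twice as much: 2.4 kcal/mol in the median against 1.3 kcal/mol; these numbers are on the change of medium alone, not on how true the continuum model is.

Worked on this pair: a move of 2.4 kcal/mol, within the 2.5 kcal/mol that eight of ten keep; too close to call in the gas phase, the pair's order is called in the conductor-like model of acetonitrile: the oxazol-2-yl member has the lower barrier.

How often such an estimate holds was counted on some computed cases of the class; for further cases it may hold less often.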